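`C[Si:6](C)(C)[CH2:2][C:5](C1CC1)=[O:9]>>C[Si:6](C)(C)[O:9][C:5](C1CC1)=[CH2:2]`

`CCO[C:5](=[O:9])[CH2:2][Si:6](C)(C)C>>CCO[C:5]([O:9][Si:6](C)(C)C)=[CH2:2]`

The pair shown is made of two reactions of a single class: from left to right as drawn, a 1,3-shift of a silyl group from carbon to oxygen each time.

The single change between the two reactions is the group on C5: a cyclopropyl ring in the cyclopropyl member, an ethoxy group in the ethoxy member. On the left-hand side of each stands a carbonyl compound: C5 is double-bonded to O9 and singly bonded to the methylene carbon C2, and C2 carries the trimethylsilyl group through Si6. On the right-hand side stands an alkene with a silyloxy group: C2 is a terminal methylene carbon on C5, and the trimethylsilyl group is attached through Si6 to O9. The new bond is Si6-O9, and Si6-C2 is lost. C2-C5 rises to a double bond, and C5-O9 drops to a single bond. The changed group sits on C5 on both sides, directly on an atom whose bonds change, and next to both C2 and O9. In the cyclopropyl member C5 is joined to a carbon of the three-membered ring; in the ethoxy member C5 is joined to the ethoxy oxygen, and the ethyl part stands beyond that oxygen. On the right-hand side of the ethoxy member, C5 bears two oxygens, O9 and the ethoxy oxygen.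

Structures are not part of the comparison: reactants and products are those of B3LYP-D3(BJ)/def2-SVP, and so are the harmonic frequencies; neither the level nor the medium changes: each number is a reaction energy at B3LYP-D3(BJ)/def2-SVP in the gas phase; lower means more negative or less positive, and a lower member is named only where the two differ by more than 1.0 kcal/mol; right-hand side less left-hand side, taken between the reactant and the product, each at its lowest located minimum: that is either member's reaction energy; free energy is meant at 298.15 K, with each molecule as an ideal gas at 1 atm.

The cyclopropyl member has a reaction energy of -5.8 kcal/mol in electronic energy, the ethoxy member one of 4.8 kcal/mol; the two differ by 10.6 kcal/mol, with the cyclopropyl member the lower.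

In free energy the cyclopropyl member shows a reaction energy of -6.1 kcal/mol, the ethoxy member one of 4.1 kcal/mol: a difference of 10.2 kcal/mol, and the cyclopropyl member lies lower.

The difference, the ethoxy member's reaction energy less the cyclopropyl member's, is itself a reaction energy: that of a formal exchange, the ethoxy member's reaction run forwards and the cyclopropyl member's run backwards.

Between electronic energy and free energy the shifts in reaction energy are -0.3 kcal/mol for the cyclopropyl member, -0.7 kcal/mol for the ethoxy member; the difference between the two changes by 0.4 kcal/mol, from +10.6 kcal/mol to +10.2 kcal/mol.

In this class, where 196 pairs of 185 reactions are counted, a pair's difference changes by a median of 0.6 kcal/mol, against 0.5 kcal/mol for a reaction energy alone, both as sizes; in eight pairs out of ten the change is 1.2 kcal/mol or less; 145 pairs can be ranked in electronic energy, and in free energy the ranking is unchanged in 136, reversed in none and lost, as too close, in 9; this pair is part of that count.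

If the pair is a new one of this class, the difference in free energy can be put equal to the one in electronic energy, a rule that is off by 1.2 kcal/mol or less eight times out of ten; of the 145 ranked pairs the ranking survives in 136; for a single reaction energy the median shift, 0.5 kcal/mol, is not above the 0.6 kcal/mol by which a difference changes; the counts compare one setting with the other and give no verdict on the harmonic treatment.

This pair: a change of 0.4 kcal/mol in the difference, within the 1.2 kcal/mol that covers eight pairs in ten; the cyclopropyl member stays the lower member, in electronic energy and in free energy.

How often such an estimate holds was counted on some computed cases of the class; for further cases it may hold less often.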